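The question is how high the barrier of the step `COC(=O)c1cc[c:1]([C:8](=[O:5])[N-:3][O:4][C:7](C)=O)cc1>>COC(=O)c1cc[c:1]([N:3]=[C:8]=[O:5])cc1.C[C:7](=O)[O-:4]` stands and what its transition state looks like.

As drawn, from left to right, this step is a Lossen rearrangement of an O-acyl hydroxamate anion to an isocyanate and a carboxylate ion.

The forecaster could see the structures, the bonds that change, the level and the medium; it saw no energy, no length and no charge from the calculation. The drawing offers this much. In the anion the negative charge stands on N3, which is bonded to the carbonyl carbon C8 and to O4. O4 carries the acetyl carbon C7. C8 sits on the ring carbon C1, and the ester group stands para to C1 on the same ring. In the products N3 is bonded to C1 and double-bonded to C8, and O4 has left with C7 as the carboxylate. So C1-N3 forms, while C1-C8 and N3-O4 break.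

The forecaster reasoned that an electron-poor ring should migrate reluctantly, and that the ester group should therefore raise the barrier somewhat. Against that, the forecaster reasoned that the acetate leaving group and the anionic nitrogen should hold the barrier down, and that the surrounding medium should stabilise the developing carboxylate charge. It concluded with a single figure for the barrier. For the geometry, the forecaster pictured C1 bridging C8 and N3. The bond to C8 should be clearly stretched but still present, and the new bond to N3 should be the longer of the two. The forecaster judged that bond breaking and bond forming would balance, with a central transition state.

The energies come first. The level is ωB97M-V/def2-TZVP//B3LYP-D3(BJ)/ma-def2-SVP (with p functions on hydrogen) in a conductor-like polarizable continuum model of water and the energies are given in electronic energy, unless something else is named; a barrier is counted from the minimum at the reactant end of the path; the geometries were optimised in that medium too. The calculation puts the climb at a 31.7 kcal/mol barrier in electronic energy above the minimum at the reactant end of the path at ωB97M-V/def2-TZVP//B3LYP-D3(BJ)/ma-def2-SVP (with p functions on hydrogen) in a conductor-like polarizable continuum model of water. The blind forecast of 24.0 kcal/mol for the barrier in electronic energy above the minimum at the reactant end of the path at ωB97M-V/def2-TZVP//B3LYP-D3(BJ)/ma-def2-SVP (with p functions on hydrogen) in a conductor-like polarizable continuum model of water lies 7.7 kcal/mol under the calculated value. The step as a whole comes with a -29.1 kcal/mol reaction energy in electronic energy between the minima at the two ends of the path at ωB97M-V/def2-TZVP//B3LYP-D3(BJ)/ma-def2-SVP (with p functions on hydrogen) in a conductor-like polarizable continuum model of water.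

Now the geometry of the saddle point, a structure with a single imaginary frequency of 532i cm-1. The bond to the migrating carbon starts from a C1-C8 distance of 1.52 Å at the reactant end of the path and reaches a C1-C8 distance of 1.63 Å at the transition state. The forecast of 1.90 Å for C1-C8 is 0.27 Å longer than the calculated value. The new bond ends at a C1-N3 distance of 1.39 Å at the product end of the path and stands at a C1-N3 distance of 1.91 Å at the transition state. The forecast of 2.05 Å for C1-N3 is 0.14 Å longer than the calculated value and counts as a hit. The third bond goes from an N3-O4 distance of 1.44 Å at the reactant end of the path to an N3-O4 distance of 2.14 Å at the transition state. In the motion across the saddle point, of the stretching of the three forming and breaking bonds in the imaginary mode, N3-O4 makes up 47%, and of the stretching of the three forming and breaking bonds in the imaginary mode, C1-N3 makes up 44%.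

The electrons are the next topic. Charges are IAO charges and bond orders are Wiberg bond orders in the IAO basis, at B3LYP-D3(BJ)/ma-def2-SVP (with p functions on hydrogen). At the departing oxygen the comparison is O4 with a charge of -0.28 e at the reactant end of the path against O4 with a charge of -0.58 e at the transition state. For the nitrogen it is N3 with a charge of -0.39 e at the reactant end of the path against N3 with a charge of -0.30 e at the transition state. Around the carbonyl carbon and the acetyl end, the saddle point shows a C8-N3 bond order of 1.67, a C8-O5 bond order of 1.59 and an O4-C7 bond order of 1.39.

What remains is how far the three drawn bonds have come. The optimised structure has a C1-N3 bond order of 0.37. The bond order of N3-O4 at the transition state, 0.25, is smaller than that of C1-C8, 0.64. C1-N3 has made 34% of its change in bond order at the transition state, and C1-C8 has made 35% of its change in bond order. N3-O4 has made 72% of its change in bond order. On average the three forming and breaking bonds stand at 47% of their change in bond order. The path also carries a synchronicity of 0.73 at the transition state, and along the path the bonds change in one stage. The blind forecast that the transition state would be central holds: the saddle point is central.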